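`CC(C)(C)[C:4](/[CH:1]=[N:8]/C)=[CH:2]/[O:6][C:7](C)=O`

N8-C7 forms in this reaction: `CC(C)(C)[C:4](/[CH:1]=[N:8]/C)=[CH:2]/[O:6][C:7](C)=O>>CC(C)(C)/[C:4](=[CH:1]/[N:8](C)[C:7](C)=O)[CH:2]=[O:6]`. O6-C7 breaks in the same step. The step drawn here, read from left to right, is a 1,5-shift of an acyl group from oxygen to nitrogen.

The reactant is an open-chain molecule, and neither structure holds a ring. C4 carries three groups: a tert-butyl group, the imine carbon C1 and, through a double bond, C2. C1 bears one hydrogen and has a double bond to N8, and N8 bears a methyl group. C2 bears one hydrogen and O6. O6 is the ester oxygen of an enol acetate: it links C2 to C7, and C7 carries a methyl group and a carbonyl oxygen. Counting along the chain with O6 as the first atom, the atoms are O6, C2, C4, C1 and N8, with N8 the fifth. C7 keeps its methyl group and its carbonyl oxygen on both sides of the arrow, and the tert-butyl group stays on C4 with none of its bonds changing.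

Four further bonds change as drawn. N8-C1 drops to a single bond, C1-C4 rises to a double bond, C4-C2 drops to a single bond, and C2-O6 rises to a double bond. In the product, N8 is an amide nitrogen bearing the methyl group, the acetyl group and C1, and C2 with O6 is an aldehyde group on C4.

Counted from the reactant at its lowest located minimum: electronic energies, gas phase, geometries from B3LYP-D3(BJ)/def2-SVP throughout. 14.0 kcal/mol at B3LYP-D3(BJ)/def2-SVP, 15.1 kcal/mol at ωB97M-V/def2-TZVP: this step's barrier moves by +1.1 kcal/mol between the two. Of its class 96 steps are computed alike: for them that move has a median of +2.3 kcal/mol, and eight of ten lie between +1.2 kcal/mol and +3.1 kcal/mol: this step lies under the lower end of that span. Add the class's median to a barrier at B3LYP-D3(BJ)/def2-SVP: in eight of ten or more of these steps the sum lay within 1.1 kcal/mol of the barrier at ωB97M-V/def2-TZVP; on a next step of the class allow for as much. For this step the sum did not come within the allowance: 16.3 kcal/mol, 1.2 kcal/mol from its barrier at ωB97M-V/def2-TZVP; without the median added the miss is 1.1 kcal/mol; this step is itself among the 96 steps counted.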